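Bonds to account for in `C[Si](C)(C)C[C@H:3]([C:1]#[CH:9])[O:5][S:7]C>>C[Si](C)(C)C[CH:3]=[C:1]=[CH:9][S@:7](C)=[O:5]`: C9-S7 has to be made and C3-O5 has to be broken. As drawn, from left to right, this step is a [2,3]-sigmatropic rearrangement of a propargylic sulfenate to an allenyl sulfoxide. In the reactant, C3 is a stereocentre bearing one hydrogen, O5, the alkyne carbon C1 and a methylene group attached to a silicon with three methyl groups. The alkyne is terminal: C1 is triple-bonded to C9, and C9 carries one hydrogen. O5 is singly bonded to S7, whose other substituent is a methyl group. At the saddle point, the reacting atoms C3, O5, S7, C9 and C1 form a ring of five atoms. The product `C[S@:7](=[O:5])[CH:9]=[C:1]=[CH:3]C[Si](C)(C)C` has an allene in which C1 is double-bonded to both C3 and C9. C3 now bears one hydrogen and the silyl-bearing methylene group, and C9 bears one hydrogen and S7. S7 is now the drawn stereocentre, carrying C9, its methyl group and O5 as a double-bonded oxygen. Electronic energies in the gas phase, barriers from the reactant at its lowest located minimum; both levels on geometries from B3LYP-D3(BJ)/def2-SVP. This step's barrier reads 22.8 kcal/mol at B3LYP/def2-SVP and 19.9 kcal/mol at B3LYP-D3(BJ)/def2-SVP, a move by -2.9 kcal/mol. The median move among 138 steps of its class computed alike is -2.6 kcal/mol; the middle eight tenths reach from -3.9 kcal/mol to -0.5 kcal/mol: this step lies inside that span. The barrier at B3LYP-D3(BJ)/def2-SVP of a next step computed alike is estimated by its barrier at B3LYP/def2-SVP with the class's median added, give or take 2.1 kcal/mol: in eight of ten cases or more a counted step stayed within the allowance. The bare distance between this step's two barriers is 2.9 kcal/mol; once the median is added the distance is 0.3 kcal/mol (the sum: 20.2 kcal/mol): within the allowance. This step is one of the 138 steps counted.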